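Start with the ring as drawn, `O=[S@@:1]1[CH2:6][CH:8]=[CH:5][CH2:2][O:9]1`. It has six ring atoms: sulfur S1, which carries an extra oxygen, the ring oxygen O9, the two methylene carbons C2 and C6, and the two alkene carbons C5 and C8. S1 is bonded to C6 and to O9, and O9 is bonded to C2.

The reaction on the page is `O=[S@@:1]1[CH2:6][CH:8]=[CH:5][CH2:2][O:9]1>>O=[S:1]=[O:9].[CH2:6]=[CH:8][CH:5]=[CH2:2]`. Two bonds break, C6-S1 and C2-O9, and sulfur dioxide leaves behind a diene. C6-C8, C5-C2 and S1-O9 rise to double bonds, and C8-C5 drops to a single bond.

The second member, `O=[S@:1]1[CH2:6][C:8](c2ccc(Cl)cc2)=[CH:5][CH2:2][O:9]1`, has a 4-chlorophenyl group on C8 where the first has a hydrogen. C8 neither makes nor breaks a bond outright, but it stands next to C6, an atom that gives up its bond to S1.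

The forecaster reasoned that an aryl group on C8 would spread out whatever charge or radical character would develop during ring opening. It reasoned that this extra conjugation should favour the transition state over the reactant alkene. The forecaster argued as well that an aryl group twisted out of line with the ring alkene should come into line as the ring flattened toward the diene. The forecaster expected the 4-chlorophenyl member to have the lower barrier, and it guessed a size for the gap.

Energies are given in electronic energy at ωB97M-V/def2-TZVP//B3LYP-D3(BJ)/def2-SVP in the gas phase, unless something else is named, and a barrier is counted from the reactant at its lowest located minimum. The members are compared by their exo transition states, and the endo ones are left out. On the order of the two members: the blind forecast that the 4-chlorophenyl member would have the lower barrier holds: the barrier in electronic energy above the reactant at its lowest located minimum at ωB97M-V/def2-TZVP//B3LYP-D3(BJ)/def2-SVP in the gas phase for the hydrogen member, 27.0 kcal/mol, is higher than that for the 4-chlorophenyl member, 25.4 kcal/mol. As for the size of the gap, the blind forecast of 2.0 kcal/mol for the gap by which the 4-chlorophenyl member would lie below the other, both barriers taken in electronic energy above the reactant at its lowest located minimum at ωB97M-V/def2-TZVP//B3LYP-D3(BJ)/def2-SVP in the gas phase, came out 0.4 kcal/mol too large, which counts as a hit. The barrier in electronic energy above the reactant at its lowest located minimum at ωB97M-V/def2-TZVP//B3LYP-D3(BJ)/def2-SVP in the gas phase of the 4-chlorophenyl member lies 1.6 kcal/mol below that of the hydrogen member.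

Now to the two transition states. The 4-chlorophenyl group stands on C8, and C6 is bonded to C8. The next bond to ask about is C6-S1. C6-S1 at the transition state of the 4-chlorophenyl member, 2.26 Å, is shorter than that bond at the transition state of the hydrogen member, 2.35 Å. By bond order is meant the Wiberg bond order in the IAO basis, at B3LYP-D3(BJ)/def2-SVP. For this same bond, the share of its change in bond order that C6-S1 has made at the transition state of the hydrogen member, 57%, is larger than that at the transition state of the 4-chlorophenyl member, 49%.

The other breaking bond sits on the methylene attached to C5. Measured along C2-O9, C2-O9 at the transition state of the hydrogen member, 1.95 Å, is shorter than that bond at the transition state of the 4-chlorophenyl member, 2.00 Å, and the share of its change in bond order that C2-O9 has made at the transition state of the hydrogen member, 57%, and that at the transition state of the 4-chlorophenyl member, 59%, are about the same.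

Setting the two breaking bonds against each other, at the transition state of the hydrogen member, C2-O9 and C6-S1 are about equally far along. Along the whole path, the transition state is central in both members.

Where does the step end? The hydrogen member shows a reaction energy of 8.8 kcal/mol in electronic energy between the separate, relaxed molecules of the two sides at ωB97M-V/def2-TZVP//B3LYP-D3(BJ)/def2-SVP in the gas phase for the hydrogen member. The 4-chlorophenyl member shows a reaction energy of 9.8 kcal/mol in electronic energy between the separate, relaxed molecules of the two sides at ωB97M-V/def2-TZVP//B3LYP-D3(BJ)/def2-SVP in the gas phase for the 4-chlorophenyl member.

For comparison, the barrier in electronic energy above the reactant at its lowest located minimum at B3LYP-D3(BJ)/def2-SVP in the gas phase for the hydrogen member, 21.2 kcal/mol, and that for the 4-chlorophenyl member, 21.0 kcal/mol, are about the same.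

Does the C6-S1 distance at the transition state go along with the barrier here?

In this pair the lower barrier in electronic energy above the reactant at its lowest located minimum at ωB97M-V/def2-TZVP//B3LYP-D3(BJ)/def2-SVP in the gas phase goes with the shorter C6-S1 distance at the transition state.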